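Start with what sits on the reacting atoms in `C[CH2:9][CH2:6][C:4](=O)CN>>NC[CH:4]=O.C[CH:9]=[CH2:6]`: C4 is the ketone carbon, with its double-bonded oxygen and an aminomethyl group as its other substituent; C6 is the methylene next to it; C9 is the next methylene along the chain, carrying the terminal methyl group and H9. The steps classed with this one are steps that start from one molecule, taken from two public data sets and computed anew; they share one pattern of bonds with it: a carbon-hydrogen bond forms, a carbon-carbon bond breaks, a carbon-hydrogen bond breaks and a carbon-carbon single bond becomes a double bond. The class takes in which changing bonds share an atom and leaves out all else in a structure; in size the members go up to 10 non-hydrogen atoms.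

The one reactant is an open-chain amino ketone, five carbons in a row with a primary amine on the carbon at one end. The nitrogen stands one carbon away from C4 and is outside the set of reacting atoms. C6 carries only hydrogens besides its two carbon neighbours. In this step C6-C4 breaks, which cuts the chain between the carbonyl carbon and its methylene neighbour. H9 leaves C9, as C9-H9 breaks, and ends up on C4, where the new bond C4-H9 forms. C6-C9 rises to a double bond. At the saddle point C4, C6, C9 and H9 make up a ring of four atoms. The products are aminoacetaldehyde, `NC[CH:4]=O`, with an aldehyde carbon at C4, and propene, `[CH2:6]=[CH:9]C`, with a methylene end at C6 and the methyl group on C9.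

Both barriers are electronic energies in the gas phase, counted from the minimum at the reactant end of the path, on geometries from B3LYP-D3(BJ)/def2-SVP. +1.5 kcal/mol: by so much this step's barrier moves from B3LYP-D3(BJ)/def2-SVP, 74.9 kcal/mol, to ωB97M-V/def2-TZVP, 76.4 kcal/mol. Eight of ten of the 309 steps of its class computed alike show a move between +0.1 kcal/mol and +5.4 kcal/mol, with a median of +2.7 kcal/mol: this step lies inside that span. What carries over to a next step computed alike is the barrier at B3LYP-D3(BJ)/def2-SVP plus the class's median, with an allowance of 2.7 kcal/mol, as an estimate of the barrier at ωB97M-V/def2-TZVP: it held in eight of ten or more of these steps. This step's own barriers, 74.9 kcal/mol at B3LYP-D3(BJ)/def2-SVP and 76.4 kcal/mol at ωB97M-V/def2-TZVP, differ by 1.5 kcal/mol; the sum with the median, 77.6 kcal/mol, is 1.2 kcal/mol off, within the allowance. The 309 steps counted include this step.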